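The forecaster's first thought on seeing the structures was how reactive the left-hand molecule should be. The step is drawn as `C=C/[CH:3]=[N+:6](/C)[CH2-:1].[CH:9]#[CH:5]>>C=C[C@@H:3]1[N:6](C)[CH2:1][CH:5]=[CH:9]1`. As drawn, from left to right, this step is a 1,3-dipolar cycloaddition of an azomethine ylide to an alkyne. Partner A is `C=C/[CH:3]=[N+:6](\[CH2-:1])C`, which bears C1, C3 and N6, and partner B is `[CH:9]#[CH:5]`, which bears C5 and C9. C1 is a methylene end and C3 carries the vinyl group, while N6 stands between them and bears a methyl group. The new bonds C1-C5 and C3-C9 close a five-membered ring with N6. C5 and C9 are joined by a triple bond on the left of the drawing and by a double bond in the product, while C3-N6 goes from a double bond to a single bond.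

The forecaster reasoned that partner B carried no strong withdrawing group to ease the climb. It reasoned that partner A was reactive enough to offset this. It assumed an entropic cost for drawing two partners into one rigid geometry. From these points the forecaster inferred a figure for the free-energy barrier.

The two ends of partner A were expected to differ. The forecaster reasoned that C1 was an open methylene carbon with the larger share of the negative charge. That end should be the stronger nucleophile. The vinyl group on C3 was expected to draw charge into the side chain. C1-C5 was therefore expected to be the shorter of two long forming bonds at the transition state. The forecaster argued that a strongly exothermic ring closure should pass through an early transition state.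

Here the level is ωB97M-V/def2-TZVP//B3LYP-D3(BJ)/def2-SVP in the gas phase, energies are told in free energy (low modes after Grimme, 1 atm) and a barrier is measured from the complex of the two partners, save where something else is named. The path runs in one stage. Across the whole step the calculation finds a -71.7 kcal/mol reaction energy between the minima at the two ends of the path, in free energy (low modes after Grimme, 1 atm) at ωB97M-V/def2-TZVP//B3LYP-D3(BJ)/def2-SVP in the gas phase. For the climb itself it gives a barrier that comes to 7.3 kcal/mol above the complex of the two partners, in free energy (low modes after Grimme, 1 atm) at ωB97M-V/def2-TZVP//B3LYP-D3(BJ)/def2-SVP in the gas phase. The blind forecast of 17.0 kcal/mol for the barrier in free energy (low modes after Grimme, 1 atm) above the complex of the two partners at ωB97M-V/def2-TZVP//B3LYP-D3(BJ)/def2-SVP in the gas phase proved 9.7 kcal/mol too high.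

Reaching the transition state takes 6.0 kcal/mol of electronic energy to distort partner A into its transition-state shape at B3LYP-D3(BJ)/def2-SVP in the gas phase, and 5.7 kcal/mol of electronic energy to distort partner B into its transition-state shape at B3LYP-D3(BJ)/def2-SVP in the gas phase. Set against these costs is an electronic interaction energy of -12.4 kcal/mol between the two distorted partners at the transition state at B3LYP-D3(BJ)/def2-SVP in the gas phase.

Now the geometry of the new bonds. The optimised structure has C1-C5 measuring 2.37 Å at the transition state. The forecast of 2.25 Å for C1-C5 proved 0.12 Å too short, which counts as a hit. The second forming bond appears as C3-C9 measuring 2.54 Å. The forecast of 2.50 Å for C3-C9 proved 0.04 Å too short, which counts as a hit.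

Charges are IAO charges and bond orders are Wiberg bond orders in the IAO basis, at B3LYP-D3(BJ)/def2-SVP. Of the frontier orbitals, the gap from the HOMO of partner B to the LUMO of partner A at B3LYP-D3(BJ)/def2-SVP, 7.1 eV, is larger than the gap from the HOMO of partner A to the LUMO of partner B at B3LYP-D3(BJ)/def2-SVP, 5.2 eV. On the charges, partner A has given up 0.12 e of charge at the transition state, and partner B has taken up 0.12 e of charge at the transition state.

The forming bonds appear in the calculation as C1-C5 with a bond order of 0.26 at the transition state and C3-C9 with a bond order of 0.19. Elsewhere, the same structure has C3-N6 with a bond order of 1.28, N6-C1 with a bond order of 1.33 and C9-C5 with a bond order of 2.69.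

How far along the path does this structure stand? C1-C5 has covered 23% of the way to its product bond order, and C3-C9 has covered 17% of the way to its product bond order. On average the two forming bonds stand at 20% of their change in bond order, with a synchronicity of 0.86 at the transition state. The blind forecast that the transition state would be early holds: the transition state is early.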